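`C[C:7]1=[CH:3][C@@H:2](c2ccncc2)[O:5]1>>C[C:7](/[CH:3]=[CH:2]/c1ccncc1)=[O:5]`

`C[C:7]1=[CH:3][C@H:2](Br)[O:5]1>>C[C:7](/[CH:3]=[CH:2]/Br)=[O:5]`

Taken from left to right as drawn, the one reaction is a four-electron ring opening of a 2H-oxete and so is the other.

The single change between the two reactions is the group on C2: the 4-pyridyl member carries a pyridine ring there, bound through the ring carbon opposite the ring nitrogen, and the bromo member carries a bromine atom. On the left-hand side of each reaction stands a four-membered ring of C2, C3, C7 and O5, in which C7 and C3 share a double bond and O5 bridges C7 and C2. On the right-hand side stands an open chain, a ketone with O5 as the carbonyl oxygen on C7, and with C3 and C2 joined by a double bond. In both members the O5-C2 bond breaks and the ring is gone. The right-hand side has two double bonds that the left-hand side lacks: O5-C7 rises to a double bond and C3-C2 rises to a double bond. C7-C3 drops to a single bond. The changed group sits on C2, an atom whose bonds change, on each side: on the left-hand side C2 is the ring carbon bound to O5 and C3, and on the right-hand side it is the chain end bound to C3 by the double bond. The ring nitrogen of the 4-pyridyl member lies further off.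

Reaction energies are ranked with their signs, the more negative being the lower, and not ranked at 1.0 kcal/mol or less apart; only the medium changes; the reaction energies stay electronic and at B3LYP-D3(BJ)/def2-SVP; either member's reaction energy is a difference between the reactant and the product, each at its lowest located minimum: right-hand side less left-hand side; the same structures, those optimised in the gas phase, are used in both media. The 4-pyridyl member's reaction energy in the gas phase amounts to -30.8 kcal/mol, the bromo member's to -27.3 kcal/mol: the 4-pyridyl member is lower in reaction energy by 3.5 kcal/mol. The reaction energies in a conductor-like polarizable continuum model of toluene are -31.7 kcal/mol (the 4-pyridyl member) and -27.5 kcal/mol (the bromo member), so that the 4-pyridyl member lies 4.2 kcal/mol lower. The difference, the bromo member's reaction energy less the 4-pyridyl member's, is what a formal exchange would cost or give: the bromo member's reaction forwards together with the 4-pyridyl member's backwards. As the medium changes, the 4-pyridyl member's reaction energy shifts by -0.9 kcal/mol, the bromo member's by -0.2 kcal/mol; with its sign, the difference is +3.5 kcal/mol before and +4.2 kcal/mol after the change, 0.7 kcal/mol apart. Within the class (368 counted pairs from 264 reactions), 0.3 kcal/mol is the median size of a difference's change, 0.5 kcal/mol that of a reaction energy's shift; in eight pairs out of ten the change is 0.6 kcal/mol or less; a lower member is named in the gas phase in 303 pairs; in the conductor-like model of toluene that member stays lower in 295, gives way in none, and the call is too close in 8; that count includes this pair. Looking ahead to the next pair of this class, take the difference in the conductor-like model of toluene to be its value in the gas phase: within 0.6 kcal/mol of that value eight times out of ten; the lower member stays the lower in 295 of 303 pairs that can be ranked; one reaction energy alone shifts by 0.5 kcal/mol in the median, more than the 0.3 kcal/mol of a difference but short of double; agreement between the two settings is counted; the accuracy of the continuum model is a separate matter. Carried over unchanged, this pair's difference would be off by 0.7 kcal/mol, outside the 0.6 kcal/mol allowed; the ranking is the same both times: the 4-pyridyl member lies lower in the gas phase and in the conductor-like model of toluene.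

How often such an estimate holds was counted on some computed cases of the class; for further cases it may hold less often.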